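`CC(=O)c1cc[n:2]cc1.FC(F)(F)[C:1](=[O:6])[O:4][OH:7]`

Which of the bonds among N2, O7, O4, H7 and O6 have to be made, and which broken, in `CC(=O)c1cc[n:2]cc1.FC(F)(F)[C:1](=[O:6])[O:4][OH:7]>>CC(=O)c1cc[n+:2]([O-:7])cc1.FC(F)(F)[C:1]([OH:6])=[O:4]`?

The step drawn here, read from left to right, is an oxidation of a pyridine at nitrogen to its N-oxide by a peracid.

What stands on the left? One molecule is a pyridine, a six-membered ring of five carbons and one nitrogen, with an acetyl group on the ring carbon opposite the nitrogen. The other is trifluoroperacetic acid. Its carbon C1 bears a trifluoromethyl group, a double bond to O6 and a single bond to O4. O4 is joined to O7 in a peroxide link, and O7 carries H7.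

What stands on the right? The ring molecule now carries O7 on N2, with a positive formal charge on N2 and a negative formal charge on O7. The other product is trifluoroacetic acid, in which C1 bears O4 by a double bond and O6 by a single bond, and O6 carries the former H7.

Which bonds are new and which are gone? N2-O7 forms, and H7-O6 forms. O7-H7 breaks, and O7-O4 breaks. O7 leaves O4 and passes to N2, while H7 leaves O7 and passes to O6.

What happens between C1 and its two oxygens? O4-C1 rises to a double bond, and C1-O6 drops to a single bond.

What surrounds N2? Its neighbours in the ring are two carbons, each bearing one hydrogen atom. On the product side, O7 is its third neighbour.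

All energies are electronic energies in the gas phase; a reaction energy is the difference between the separate, relaxed molecules of the two sides; one set of geometries, optimised at B3LYP-D3(BJ)/def2-SVP, serves both levels.

This step's reaction energy is -31.9 kcal/mol at B3LYP-D3(BJ)/def2-SVP and -30.6 kcal/mol at B3LYP-D3(BJ)/def2-TZVP, a shift of +1.3 kcal/mol.

In this class, with 58 steps counted, the shift has a median of +1.0 kcal/mol, eight of ten from +0.8 kcal/mol to +1.5 kcal/mol; this step, one of those counted, lies inside that span.

On a further step of the class, its reaction energy at B3LYP-D3(BJ)/def2-SVP plus 1.0 kcal/mol stands for the one at B3LYP-D3(BJ)/def2-TZVP, give or take 0.5 kcal/mol (how far that span reaches from its median); what the margin covers is the shift's spread among the counted steps, not the error of either level.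

Applied to this step, the rule turns -31.9 kcal/mol into -30.9 kcal/mol (plus 1.0 kcal/mol); the value computed at B3LYP-D3(BJ)/def2-TZVP is -30.6 kcal/mol; the difference, 0.3 kcal/mol, is inside the margin; the rule aside, 1.3 kcal/mol separates the value at B3LYP-D3(BJ)/def2-SVP from the value at B3LYP-D3(BJ)/def2-TZVP.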